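`C=CC[N:8]=[N+:4]=[N-:6].c1coc(C[C:9]#[CH:2])n1>>C=CC[n:8]1[n:4][n:6][c:9](Cc2ncco2)[cH:2]1`

`C[N:8]=[N+:4]=[N-:6].c1coc(C[C:9]#[CH:2])n1>>C[n:8]1[n:4][n:6][c:9](Cc2ncco2)[cH:2]1`

The two reactions drawn here belong to one class: read from left to right, each is a 1,3-dipolar cycloaddition of an azide to an alkyne.

The single change between the two structures is the group on N8. The allyl member carries an allyl group there, a three-carbon chain joined to N8 through its methylene carbon and ending in a carbon-carbon double bond; the methyl member carries a methyl group. In each member the azide is the chain N8, N4, N6, drawn with a formal plus charge on N4 and a formal minus charge on N6. The partner is the same molecule in both: a terminal alkyne, with C2 bearing a hydrogen and C9 bearing a methylene bridge to an oxazole ring. Two bonds form, N8-C2 and N6-C9, and they close a five-membered ring of N8, N4, N6, C9 and C2. No bond breaks as drawn; N8-N4, N4-N6 and C2-C9 remain as bonds of the new ring. The varied group sits directly on N8, an atom that gains a bond. The double bond of the allyl group is drawn unchanged in the product. Each product is a triazole: N8 carries the allyl or methyl group, C2 keeps its hydrogen, and C9 carries the bridge to the untouched oxazole.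

The kind of energy and the medium stay the same throughout: electronic energy, in the gas phase; a barrier means, for both members, the height above the separated molecules; each structure is the one optimised at B3LYP-D3(BJ)/def2-SVP, whatever the level of its energy; which barrier is the lower is said only for gaps over 1.0 kcal/mol.

At B3LYP/def2-SVP one finds a barrier of 19.7 kcal/mol for the allyl member and of 18.5 kcal/mol for the methyl member; the gap is 1.2 kcal/mol, and the lower barrier is the methyl member's.

At B3LYP-D3(BJ)/def2-SVP the barrier is 12.0 kcal/mol for the allyl member and 13.6 kcal/mol for the methyl member; the gap is 1.6 kcal/mol, and the lower barrier is the allyl member's.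

Going from B3LYP/def2-SVP to B3LYP-D3(BJ)/def2-SVP, the barrier of the allyl member moves by -7.7 kcal/mol, that of the methyl member by -4.9 kcal/mol; taken as the methyl member's barrier less the allyl member's, the gap is -1.2 kcal/mol at B3LYP/def2-SVP and +1.6 kcal/mol at B3LYP-D3(BJ)/def2-SVP, a move of 2.8 kcal/mol.

Taking the counted pairs of the class together, 420 pairs of 327 reactions, the same change of level moves a barrier by 6.4 kcal/mol in the median and a pair's gap by 0.6 kcal/mol, sizes without sign; eight of ten gaps move by 1.4 kcal/mol or less; the order that is called at B3LYP/def2-SVP, in 213 pairs, stands at B3LYP-D3(BJ)/def2-SVP in 163, is turned round in 7 and is too close to call in 43; this pair is one of those counted.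

Turning to a further pair of the class, the estimate of the gap at B3LYP-D3(BJ)/def2-SVP is the gap at B3LYP/def2-SVP, to within 1.4 kcal/mol in eight cases of ten; a barrier by itself moves by 6.4 kcal/mol in the median, at least twice as far as a gap (0.6 kcal/mol); these numbers are on the change of level alone, not on how true either level is.

This pair's gap moves by 2.8 kcal/mol, beyond the 1.4 kcal/mol that eight of ten keep; the order of the two turns round, from the methyl member as the lower at B3LYP/def2-SVP to the allyl member at B3LYP-D3(BJ)/def2-SVP.

How often such an estimate holds was counted on some computed cases of the class; for further cases it may hold less often.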